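The question: for the step `o1c(n(C[N:5]2CCC(CC2)C)nc1-c1nccnc1)=O.[CH2:9](C=C)[Br:7]>>C=C[CH2:9][N@+:5]1(Cn2nc(-c3cnccn3)oc2=O)CC[C@H](C)CC1.[Br-:7]`, which number is "the barrier"?

N5-C9 forms and C9-Br7 breaks. The allyl bromide supplies C9, which is bonded to Br7 in the reactant and to N5 in the product. In the reactants N5 is a neutral amine nitrogen bonded to three carbons; in the product it is bonded to four and bears a formal positive charge, and Br7 stands alone as bromide. The drawing shows an SN2 attack on an alkyl halide by a tertiary amine.

How high is the saddle point that lies between these two sides? In which kind of energy is that height quoted, and above which zero?

To fix terms, gas-phase electronic energy is meant, counted from the isolated molecules, where nothing else is named. Both geometries and energies were taken from OrbMol v2, which is a neural network potential. For this step the computation shows a 24.7 kcal/mol barrier, in electronic energy, above the separate molecules. The path was traced from a single initial conformer.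

Now the kind of energy changes. The treatment of low modes after Grimme gives each vibration an entropy between that of a harmonic oscillator and that of a free rotor, the softer the vibration the closer to the rotor, while zero-point energy and enthalpy stay harmonic. The barrier from the separated molecules grows by 15.4 kcal/mol once free energy (Grimme's treatment of low modes, at 298 K and 1 atm) takes the place of electronic energy. The same saddle point carries a 40.1 kcal/mol barrier, in free energy, above the separate molecules.

The zero remains. Where does the count begin for two partners: with the molecules apart, or with the two of them held together as one unit? From the complex of both partners the electronic barrier is 8.0 kcal/mol higher than from the isolated molecules. That second zero gives a 32.7 kcal/mol barrier, in electronic energy, above the two partners' complex. The matching figure for the other kind of energy is a 35.0 kcal/mol barrier, in free energy, above the two partners' complex. The potential was trained to match ωB97M-V with def2-TZVPD.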